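In `O=[C:7]1[CH2:8][C@@:6](c2ccoc2)(C(F)(F)F)[O:3]1>>O=[C:7]=[CH2:8].FC(F)(F)[C:6](c1ccoc1)=[O:3]` the bonds that have to be broken are C8-C6 and O3-C7, and no bond has to be made between atoms that start apart. The step drawn here, read from left to right, is a [2+2] cycloreversion of a beta-lactone to a ketene and a carbonyl compound. The reactant `O=[C:7]1[CH2:8][C@@:6](c2ccoc2)(C(F)(F)F)[O:3]1` holds a four-membered ring of C7, C8, C6 and O3. C7 is the carbonyl carbon of the lactone: it bears an exocyclic oxygen and is bonded to the ring oxygen O3 and to the methylene carbon C8. C8 bears two hydrogens and links C7 to C6. O3 links C6 to C7 and closes the ring. C6 is a quaternary carbon and the one stereocentre of the reactant as drawn: beyond C8 and O3 it bears a trifluoromethyl group and a furan ring, attached through a furan carbon that has no bond to the furan oxygen. The two bonds that break are opposite edges of the four-membered ring, so the ring divides into two fragments of two ring atoms each, C7 with C8 and C6 with O3. The trifluoromethyl group and the furan ring stay on C6, the exocyclic oxygen stays on C7, and the two hydrogens stay on C8. In the ketene `[CH2:8]=[C:7]=O`, C8-C7 rises to a double bond, and C7 now bears two double bonds, one to C8 and one to its oxygen. In the ketone `[O:3]=[C:6](c1ccoc1)C(F)(F)F`, C6-O3 rises to a double bond, and C6 is no longer a stereocentre. Geometries from B3LYP-D3(BJ)/def2-SVP; on them electronic energies in the gas phase, barriers from the reactant at its lowest located minimum. Between M06-2X/def2-TZVP and ωB97M-V/def2-TZVP this step's barrier moves by +1.3 kcal/mol: from 56.7 kcal/mol to 58.0 kcal/mol. The class's own record, 164 steps computed alike: a median move of +0.7 kcal/mol, eight of ten from +0.1 kcal/mol to +1.6 kcal/mol: this step lies inside that span. What to allow for on a next step of this class computed alike: 0.9 kcal/mol around the barrier at M06-2X/def2-TZVP with the class's median added, as in eight of ten or more of these steps. For this step the sum is 57.4 kcal/mol and the barrier at ωB97M-V/def2-TZVP 58.0 kcal/mol: 0.6 kcal/mol apart, within the allowance; with nothing added the two barriers lie 1.3 kcal/mol apart; this step is itself among the 164 steps counted.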